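Bonds to make and break in `C[C:2]#[N+:8][CH-:3][C:5](OC(F)(F)F)=[CH2:6]>>C[C:2]1=[N:8][CH:3]=[C:5](OC(F)(F)F)[CH2:6]1`: C2-C6 forms and no bond breaks outright, while C2-N8 drops to a double bond, C5-C6 drops to a single bond and C3-C5 rises to a double bond. The reactant is an open-chain ylide, drawn with a formal plus charge on N8 and a formal minus charge on C3. C2 is the nitrile carbon: it carries a methyl group and is triple-bonded to N8 as drawn. C3 carries one hydrogen and is the link between N8 and C5. C5 is the inner carbon of the vinyl group and carries a trifluoromethoxy group through its oxygen. C6 is the methylene end of that vinyl group, with two hydrogens. The product is a neutral five-membered ring of one nitrogen and four carbons. What is new at the reacting atoms: C2 is now an imine carbon bearing the methyl group and bonded to the methylene carbon C6, and N8 and C3 carry no formal charge.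

Of this reaction's class 53 reactions are computed by us and summarised on a card (the numbers of one class's reactions, counted together); each is, as drawn, a 1,5-electrocyclisation of a C-vinyl nitrile ylide; all of them start from a nitrile ylide with a prop-1-en-2-yl group on the carbanion carbon and a carbon group on the nitrile carbon, a C-vinyl nitrile ylide with methyl on the nitrile carbon and a group on the inner carbon of the vinyl group or a C-vinyl nitrile ylide with a para-substituted phenyl ring on the nitrile carbon. At ωB97M-V/def2-TZVP//B3LYP-D3(BJ)/def2-SVP in the gas phase, all energies are electronic; a barrier counts from the minimum at the reactant end of the path. Half of the card's barriers lie under 9.9 kcal/mol, half over it; the middle eight tenths reach from 9.1 kcal/mol to 10.8 kcal/mol. For a member left out, the estimate by the others' median lies 0.6 kcal/mol from its calculated barrier on the mean; it comes within two kcal/mol for 100% of the members. Left out in its turn, this reaction is given 9.9 kcal/mol. Computed for this reaction itself, the barrier is 10.7 kcal/mol. Among the card's barriers this one lies at the upper edge of the span that holds eight of ten, within 0.1 kcal/mol of that end. The estimate is 0.8 kcal/mol too low; this miss is larger than the card's mean error, 0.6 kcal/mol. At the saddle point, C2-C6: between 2.43 Å and 2.46 Å in eight of ten of the card's reactions, 2.45 Å by the card's estimate, 2.43 Å in the calculation.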